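A: The reaction as drawn is `c1ccc(SC[C@@H](C)CN[C@@H]2COc3ccccc3SC2)[c:1]([O-:4])c1N.[CH3:6][Br:9]>>c12ccccc2SC[C@@H](CO1)NC[C@@H](CSc1[c:1](c(N)ccc1)[O:4][CH3:6])C.[Br-:9]`. O4 bears the negative charge and sits on ring carbon C1, whose ring neighbours carry the amino group and the sulfur of the side chain. C6 is a methyl carbon with Br9 on it.

B: Which bonds change, then?

A: O4-C6 forms and C6-Br9 breaks. As drawn, the step is a displacement of halide from an alkyl halide by an aryloxide.

B: What is the barrier, and does one saddle point carry a single number?

A: To fix terms, gas-phase electronic energy is meant, counted from the separated molecules, unless noted. The neural network potential OrbMol v2 produced energies and structures. The step faces a 7.6 kcal/mol barrier, in electronic energy, above the separated molecules. The path was followed from a single starting conformer.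

B: What does that number become in free energy?

A: Free energy (1 atm, 298 K, low modes after Grimme) instead of electronic energy raises the barrier counted from the separate molecules by 11.4 kcal/mol. The figure to quote is then a 19.0 kcal/mol barrier, in free energy, above the separate molecules.

B: What exactly is the treatment of low modes after Grimme?

A: Each vibration receives an entropy between that of a harmonic oscillator and that of a free rotor, closer to the rotor the softer the vibration, while zero-point energy and enthalpy stay harmonic.

B: So far the zero is the isolated molecules. What other zero do two partners offer?

A: Both partners as one species. In electronic energy this step has a 17.1 kcal/mol barrier, in electronic energy, above the partners' complex. Counting from the partners' complex instead of the separate molecules adds 9.5 kcal/mol to the electronic barrier.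

B: And in free energy?

A: The same zero carries a 17.6 kcal/mol barrier, in free energy, above the complex of the two partners. The potential imitates ωB97M-V with def2-TZVPD.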